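The ring of four reacting atoms at the saddle point of `C[C:9](=O)[C@H:8](C)C/[N:3]=[CH:5]\O>>C[C:9](=O)[C@H:5](O)[N:3]1C[C@H:8]1C` is made up of C5, N3, C8 and C9. This step is classed by the bonds that change in it: a carbon-carbon bond forms, a carbon-nitrogen bond forms, a carbon-carbon bond breaks and a carbon-nitrogen double bond becomes a single bond; the other members are steps that start from one molecule, taken from a public data set and computed anew, that share this pattern. The class takes in which changing bonds share an atom and leaves out all else in a structure; in size the members go up to 10 non-hydrogen atoms. The reactant is a single open chain. At one end stands the ketone carbon C9, which carries a methyl group and the carbonyl oxygen and is joined to C8. C8 is a stereocentre bearing a hydrogen, a methyl group and a methylene carbon. That methylene carbon is bonded to N3, and N3 is doubly bonded to C5, which bears a hydrogen and a hydroxyl group at the other end of the chain. C9-C5 forms and C8-C9 breaks, and the acetyl group that stood on C8 stands on C5 in the product. C8-N3 forms, and C5-N3 drops to a single bond. New in the product is a three-membered ring of N3, C8 and the methylene carbon, with C8 bearing its methyl group and hydrogen in that ring. C5 now bears a hydrogen, the hydroxyl group, N3 and the acetyl group, and is drawn as a stereocentre. B3LYP-D3(BJ)/def2-SVP, gas phase, for energies, geometries and harmonic frequencies alike; in this class one molecule passes through the saddle point, and both barriers count from the minimum at the reactant end of the path. A barrier with zero-point energy is the electronic barrier plus the change in the energy that vibrations retain at absolute zero. For this step the calculation gives 97.0 kcal/mol in electronic energy and 94.6 kcal/mol with zero-point energy: its correction is -2.4 kcal/mol. Counted over 99 of the class's steps, the correction has a median of -2.4 kcal/mol; the middle four fifths reach from -3.3 kcal/mol to -1.5 kcal/mol; the step told here lies inside that range. An estimate for a further step of the class: its electronic barrier with 2.4 kcal/mol taken off, give or take 0.9 kcal/mol; at least four counted steps in five bear that out. 97.0 kcal/mol less 2.4 kcal/mol leaves 94.6 kcal/mol; computed: 94.6 kcal/mol; the gap, 0.0 kcal/mol, lies inside the margin.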